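The forecaster could see the drawn structures and the list of bonds that change, and it could see no number of the calculation. It could see no length, no energy and no charge. The reaction as drawn is `C/[N:6]=[CH:8]/[C:1]#[N:7].[CH:3]#[CH:2]>>C[N:6]1[CH:2]=[CH:3][N:7]=[C:1]=[CH:8]1`.

What is joined to what? Partner A is `[CH:3]#[CH:2]`, which bears C2 and C3, and partner B is `C/[N:6]=[CH:8]/[C:1]#[N:7]`, which bears C1, N6, N7 and C8. Partner B is an open chain: N6 bears the methyl group and is double-bonded to C8, C8 is joined to C1, and C1 is triple-bonded to N7. The two nitrogens N6 and N7 are the ends of this chain. Partner A offers its two carbons, C2 and C3, joined by a triple bond. N6-C2 forms at one end of the chain and C3-N7 forms at the other. The drawn product, `C[N:6]1[CH:8]=[C:1]=[N:7][CH:3]=[CH:2]1`, is a six-membered ring of N6, C2, C3, N7, C1 and C8. In that ring C8-C1 rises to a double bond and N6-C8 drops to a single bond. C1 carries two double bonds, one to N7 and one to C8, and C2 and C3 are joined by a double bond.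

How high should the barrier be? The forecaster reasoned that partner A should be a poor two-atom partner. It reasoned that the cyano group should be a reluctant end for this ring closure. It expected the triple bond at C1 to have to bend before the ring could form. The forecaster inferred a figure for the barrier from these points.

Which forming bond should be the shorter one at the saddle point? The forecaster reasoned that N6 would be the more nucleophilic end, with its methyl group and its lone pair. It expected N6-C2 to be the more advanced bond. It expected the cyano nitrogen N7 to lag, since its triple bond would have to bend and rehybridise. It concluded that C3-N7 would be the longer of the two distances.

What would the saddle point look like as a whole? The forecaster expected both new bonds to be clearly part-formed there. It reasoned that the transition state would be neither very early nor product-like. It concluded that the transition state would be central.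

How high is the barrier in the calculation? Barriers are counted from the complex of the two partners; unless something else is named they are given in electronic energy, in the gas phase, at ωB97M-V/def2-TZVP//B3LYP-D3(BJ)/def2-SVP. The calculation gives a barrier of 51.1 kcal/mol in electronic energy above the complex of the two partners at ωB97M-V/def2-TZVP//B3LYP-D3(BJ)/def2-SVP in the gas phase. The blind forecast of 36.0 kcal/mol for the barrier in electronic energy above the complex of the two partners at ωB97M-V/def2-TZVP//B3LYP-D3(BJ)/def2-SVP in the gas phase lies 15.1 kcal/mol under the calculated value.

How do the two ends of the path compare? Next comes a reaction energy of 0.0 kcal/mol in electronic energy between the minima at the two ends of the path at ωB97M-V/def2-TZVP//B3LYP-D3(BJ)/def2-SVP in the gas phase. How many stages does the path have? The path runs in one stage.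

Where do the forming bonds stand at the saddle point? The optimised structure has N6-C2 measuring 1.85 Å at the transition state. The forecast of 2.05 Å for N6-C2 is 0.20 Å longer than the calculated value. For the other new bond, the same structure has C3-N7 measuring 2.11 Å. The forecast of 2.20 Å for C3-N7 is 0.09 Å longer than the calculated value and counts as a hit. Side by side, C3-N7 at the transition state, 2.11 Å, is longer than N6-C2, 1.85 Å. The finished ring has N6-C2 measuring 1.38 Å at the product end of the path and C3-N7 measuring 1.38 Å.

What has happened to the bonds already present? By bond order is meant the Wiberg bond order in the IAO basis, by charge the IAO charge, at B3LYP-D3(BJ)/def2-SVP. The saddle point shows a C2-C3 bond order of 2.37 at the transition state and an N7-C1 bond order of 2.49. In the chain of partner B the same point carries a C8-C1 bond order of 1.27 and an N6-C8 bond order of 1.52.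

Does charge move between the partners? Partner A has given up 0.04 e of charge at the transition state, and partner B has taken up 0.04 e of charge at the transition state.

How far have the forming bonds come? The computed structure carries an N6-C2 bond order of 0.53 at the transition state and a C3-N7 bond order of 0.36. N6-C2 has covered 44% of the way to its product bond order, and C3-N7 has covered 29% of the way to its product bond order. The two forming bonds have made 36% of their change in bond order on average. The pair shows a synchronicity of 0.79 at the transition state. The blind forecast that the transition state would be central does not hold: the saddle point is early.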